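Let us put the step on the board and read it slowly: `O=C1CC[N+:9](=[CH2:1])[N-:3]1.CS[C:8]#[C:4]C>>CS[C:8]1=[C:4](C)[N:3]2C(=O)CC[N:9]2[CH2:1]1`. The left-hand partner is a five-membered ring with a carbonyl group and two methylene groups in it. N3 carries the negative charge and sits directly beside the carbonyl carbon. N9, its ring neighbour, carries the positive charge and holds C1, a methylene end, by a double bond. In the other partner, C8 bears a methylthio group and C4 bears a methyl group. Now we look across the arrow. C1-C8 forms and N3-C4 forms. C1-N9 drops to a single bond, and C8-C4 is drawn triple on the left and double on the right. The product has two five-membered rings, and they share a nitrogen-nitrogen bond.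

As drawn, from left to right, this step is a 1,3-dipolar cycloaddition of an azomethine imine to an alkyne.

So we have one saddle point to talk about, and we have some questions to put to it. How high does it stand? From which starting point do we count? What happens to the number when we keep the structures and change the method or the basis? And what happens when the molecules leave the gas phase?

We fix our convention here: the level is ωB97M-V/def2-TZVP//B3LYP-D3(BJ)/def2-SVP in the gas phase, the energies are given in electronic energy and a barrier is counted from the separated molecules, unless something else is named. For the separated partners, the calculation places the saddle point at a barrier of 7.4 kcal/mol in electronic energy above the separated molecules at ωB97M-V/def2-TZVP//B3LYP-D3(BJ)/def2-SVP in the gas phase.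

Our other zero is the minimum at the reactant end of the path, and the saddle point has a barrier of 16.5 kcal/mol in electronic energy above the complex of the two partners at ωB97M-V/def2-TZVP//B3LYP-D3(BJ)/def2-SVP in the gas phase. Next we turn to the level of the geometry itself, with a barrier of 2.8 kcal/mol in electronic energy above the separated molecules at B3LYP-D3(BJ)/def2-SVP in the gas phase. Counted from the complex of the two partners the barrier in electronic energy at B3LYP-D3(BJ)/def2-SVP in the gas phase is 11.4 kcal/mol higher than counted from the separated molecules. One caution: in a basis of this size each partner borrows the other's basis functions once the two are close, which lowers the complex and the transition state by a few kcal/mol against the separated molecules (basis-set superposition).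

Now let us hold the structures still and go through the methods and basis sets one by one. Keeping the structures of the saddle point and of the minima on both sides as B3LYP-D3(BJ)/def2-SVP gave them, the barrier in electronic energy above the separated molecules in the gas phase is 2.8 kcal/mol at B3LYP-D3(BJ)/def2-SVP, 2.1 kcal/mol at B3LYP-D3(BJ)/6-31G(d), 7.2 kcal/mol at B3LYP-D3(BJ)/def2-TZVP, 5.4 kcal/mol at PBE0-D3(BJ)/def2-TZVP and 7.4 kcal/mol at ωB97M-V/def2-TZVP. We take the geometry's own level as our reference for the shifts. For a second double-zeta basis, going from B3LYP-D3(BJ)/def2-SVP to B3LYP-D3(BJ)/6-31G(d)//B3LYP-D3(BJ)/def2-SVP, in electronic energy in the gas phase, moves the barrier, counted from the separated molecules, by 0.7 kcal/mol: the two values count as about the same. Now we enlarge the basis: going from B3LYP-D3(BJ)/def2-SVP to B3LYP-D3(BJ)/def2-TZVP//B3LYP-D3(BJ)/def2-SVP, in electronic energy in the gas phase, raises the barrier, counted from the separated molecules, by 4.4 kcal/mol. With a second functional on the board as well, going from B3LYP-D3(BJ)/def2-SVP to PBE0-D3(BJ)/def2-TZVP//B3LYP-D3(BJ)/def2-SVP, in electronic energy in the gas phase, raises the barrier, counted from the separated molecules, by 2.6 kcal/mol.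

Last, we surround the molecules with a continuum, and we try two models for each of two solvents. The barrier, counted from the separated molecules, rises by 6.0 kcal/mol on the way from the gas phase into a conductor-like polarizable continuum model of acetonitrile, at B3LYP-D3(BJ)/def2-SVP, in electronic energy. With the second model for that solvent, the barrier, counted from the separated molecules, rises by 5.3 kcal/mol on the way from the gas phase into the SMD (solvation model based on density) continuum model of acetonitrile, at B3LYP-D3(BJ)/def2-SVP, in electronic energy. The barrier, counted from the separated molecules, rises by 3.1 kcal/mol on the way from the gas phase into a conductor-like polarizable continuum model of toluene, at B3LYP-D3(BJ)/def2-SVP, in electronic energy. Once more with the second model, the barrier, counted from the separated molecules, rises by 2.6 kcal/mol on the way from the gas phase into the SMD (solvation model based on density) continuum model of toluene, at B3LYP-D3(BJ)/def2-SVP, in electronic energy.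

Where does the step lead? The step has a reaction energy that comes to -50.6 kcal/mol in electronic energy between the minima at the two ends of the path at ωB97M-V/def2-TZVP//B3LYP-D3(BJ)/def2-SVP in the gas phase. It also has a reaction energy that comes to -50.2 kcal/mol in electronic energy between the minima at the two ends of the path at B3LYP-D3(BJ)/def2-SVP in the gas phase.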